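`O=[C:1]1[C@@H:7]2C[C@@H](c3ccncc3)[C@@H:5]([CH:4]=[CH:6]2)[O:8]1`

Start with what the drawing gives. C5 carries the ring oxygen O8, and C7 carries the carbonyl carbon C1. O8 and C1 are bonded to each other, and C1 also holds the carbonyl oxygen, so an ester group bridges C5 and C7. On a second side, C4 and C6, joined by a double bond, link the same two carbons. On the third side, C7 carries a methylene group, and next to that stands the ring carbon with the pyridine ring, which is bonded to C5.

The reaction as drawn is `O=[C:1]1[C@@H:7]2C[C@@H](c3ccncc3)[C@@H:5]([CH:4]=[CH:6]2)[O:8]1>>O=[C:1]=[O:8].c1cc([C@@H]2C[CH:7]=[CH:6][CH:4]=[CH:5]2)ccn1`.

The step drawn here, read from left to right, is a retro-Diels-Alder loss of carbon dioxide from the bicyclic adduct of a 2-pyrone and an alkene.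

Two bonds break, C7-C1 and C5-O8, and C1 leaves with O8 as carbon dioxide. C7-C6 and C4-C5 rise to double bonds, O8-C1 rises to a double bond, and C6-C4 drops to a single bond.

From the structures alone, the forecaster reasoned that C5-O8 would stretch first. It argued that the oxygen would take electron density back toward the carbonyl as that bond went. It thought C7-C1 stronger and less polar, so that it would lag. The forecaster expected a transition state roughly midway, with both bonds stretched. It expected a single stage, since neither a diradical nor a zwitterion should be stable enough to sit on the path. The forecaster reasoned that the loss of a small stable gas would supply the driving force. It judged that the barrier would be neither low nor extreme.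

Now to the calculation. For all that comes next, the level is B3LYP-D3(BJ)/def2-SVP in the gas phase and the energies are given in electronic energy, unless something else is named; a barrier is counted from the minimum at the reactant end of the path. The bond orders are of Wiberg's kind, in the IAO basis.

The two bonds to watch are C7-C1 and C5-O8: at 3% of the stretch of the path in which the bonds change the electronic energy at B3LYP-D3(BJ)/def2-SVP in the gas phase is 9.6 kcal/mol above the minimum at the reactant end of the path, with C7-C1 at 1.53 Å (bond order 0.92), C5-O8 at 1.64 Å (0.81).

Where does the transition state lie? The transition state lies at 52% of the stretch of the path in which the bonds change. The blind forecast that the transition state would be central holds: the two breaking bonds have made 54% of their change in bond order at the transition state, on average: by that measure (under 40% early, over 60% late) it is central; where it lies on the way, in per cent of the stretch, is another measure.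

Do the two bonds change together or one after the other? The blind forecast that C5-O8 would change before C7-C1 along the path holds: along the path C7-C1 lags behind C5-O8. C5-O8 reaches half of its change at 39% of the stretch of the path in which the bonds change, and C7-C1 reaches half of its change at 60% of that stretch.

How high is the climb? One figure for it is a barrier of 38.8 kcal/mol in electronic energy above the minimum at the reactant end of the path at ωB97M-V/def2-TZVP//B3LYP-D3(BJ)/def2-SVP in the gas phase. The path's own figure is a barrier of 31.9 kcal/mol in electronic energy above the minimum at the reactant end of the path at B3LYP-D3(BJ)/def2-SVP in the gas phase. The blind forecast of 31.0 kcal/mol for the barrier in electronic energy above the minimum at the reactant end of the path at B3LYP-D3(BJ)/def2-SVP in the gas phase lies 0.9 kcal/mol under the calculated value and counts as a hit.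

As for the profile, the blind forecast that the path would run in one stage holds: the path has a single stage.

Then look again at C7-C1 and C5-O8: at 96% of the stretch of the path in which the bonds change the electronic energy at B3LYP-D3(BJ)/def2-SVP in the gas phase is 12.7 kcal/mol above the minimum at the reactant end of the path, with C7-C1 at 2.34 Å (bond order 0.10), C5-O8 at 2.47 Å (0.02).

At 96% of that stretch the path is not yet at its end: the energy there lies 20.3 kcal/mol above the minimum at the product end of the path. The step has a -7.6 kcal/mol reaction energy in electronic energy between the minima at the two ends of the path at B3LYP-D3(BJ)/def2-SVP in the gas phase.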